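The (methoxycarbonyl)methyl member, then the 1,3-dioxolan-2-yl member: `COC(=O)C[N+:1]([B-:7](F)(F)[CH2:6][CH:3]=[CH2:4])=[CH2:9]>>COC(=O)C[N:1]([B:7](F)F)[CH2:9][CH2:4][CH:3]=[CH2:6]` and `F[B-:7](F)([CH2:6][CH:3]=[CH2:4])[N+:1](C1OCCO1)=[CH2:9]>>F[B:7](F)[N:1](C1OCCO1)[CH2:9][CH2:4][CH:3]=[CH2:6]`.

The two reactions shown share their class: either one, taken from left to right as drawn, is a transfer of the allyl group from boron to the imine carbon within the adduct of an allylborane with an imine, over a ring of six, giving an aminoborane.

Same in both members: the atoms N1, C9, B7, C6, C3 and C4, and the two fluorines on B7. Left-hand side of each: the adduct, with the positive formal charge on N1 and the negative one on B7. B7 holds the allyl group through C6, with C4 as its terminal carbon; N1 holds B7 and the methylene carbon C9. Right-hand side of each: an aminoborane with no formal charges, where N1 holds B7 and a chain of four carbons, C9, C4, C3, C6 in that sequence. New on the right-hand side: the bond C4-C9. Gone: C6-B7. Also, C3-C6 rises to a double bond, C4-C3 drops to a single bond, and N1-C9 drops to a single bond.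

The one changed group is the one on N1. In the (methoxycarbonyl)methyl member it is a methylene carrying the ester group; in the 1,3-dioxolan-2-yl member it is the carbon between the two oxygens of a ring of five atoms. On both sides of both reactions that carbon is bonded directly to N1, an atom whose bonds change, and the ester group and the ring oxygens sit one bond beyond it.

One definition serves both members: right-hand side less left-hand side, taken between the reactant and the product, each at its lowest located minimum; the level B3LYP-D3(BJ)/def2-SVP and electronic energy are common to the four reaction energies; a difference of 1.0 kcal/mol or less is too close to call; above that, the lower reaction energy is the more negative or less positive one; the structures of reactants and products were optimised once, in the gas phase, and both media use them.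

For the reaction energy in the gas phase the calculation returns -26.1 kcal/mol for the (methoxycarbonyl)methyl member and -29.6 kcal/mol for the 1,3-dioxolan-2-yl member; the difference comes to 3.5 kcal/mol, and the lower value belongs to the 1,3-dioxolan-2-yl member.

Taken in a conductor-like polarizable continuum model of acetonitrile, the reaction energy is -23.3 kcal/mol in the (methoxycarbonyl)methyl member's case and -24.6 kcal/mol in the 1,3-dioxolan-2-yl member's: the 1,3-dioxolan-2-yl member is lower in reaction energy by 1.3 kcal/mol.

Subtracting the (methoxycarbonyl)methyl member's reaction energy from the 1,3-dioxolan-2-yl member's gives the energy of a formal exchange: the 1,3-dioxolan-2-yl member's reaction forwards, the (methoxycarbonyl)methyl member's backwards.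

Between the gas phase and the conductor-like model of acetonitrile the shifts in reaction energy are +2.8 kcal/mol for the (methoxycarbonyl)methyl member, +5.0 kcal/mol for the 1,3-dioxolan-2-yl member; that takes the difference from -3.5 kcal/mol to -1.3 kcal/mol: a change of 2.2 kcal/mol.

From 134 reactions of this class 182 pairs were formed and counted: this change of medium shifts a reaction energy by 5.5 kcal/mol and the difference within a pair by 0.6 kcal/mol, median sizes; in eight pairs out of ten the difference changes by at most 1.2 kcal/mol; ranking is possible in the gas phase for 102 pairs: in the conductor-like model of acetonitrile the ranking comes out the same in 86, opposite in none, too close to call in 16; this pair is one of the pairs counted for the class.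

On a further pair from this class, estimate the difference in the conductor-like model of acetonitrile by the one in the gas phase; eight times out of ten the two lie within 1.2 kcal/mol; the lower member stays the lower in 86 of 102 pairs that can be ranked; for a single reaction energy the median shift is 5.5 kcal/mol: at least twice a difference's 0.6 kcal/mol; agreement between the two settings is counted; the accuracy of the continuum model is a separate matter.

Carried over unchanged, this pair's difference would be off by 2.2 kcal/mol, outside the 1.2 kcal/mol allowed; the ranking is the same both times: the 1,3-dioxolan-2-yl member lies lower in the gas phase and in the conductor-like model of acetonitrile.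

How often such an estimate holds was counted on some computed cases of the class; for further cases it may hold less often.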